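`O=c1o[cH:7][cH:5][cH:1][c:9]1C(F)(F)F.FC(F)(F)[C:2]#[CH:4]>>O=C1O[C@H:7]2[CH:5]=[CH:1][C@:9]1(C(F)(F)F)[CH:4]=[C:2]2C(F)(F)F`

`O=c1o[cH:7][cH:5][cH:1][c:9]1C(F)(F)F.c1coc([C:2]#[CH:4])c1>>O=C1O[C@@H:7]2[CH:5]=[CH:1][C@@:9]1(C(F)(F)F)[CH:4]=[C:2]2c1ccco1`

Read from left to right, both reactions drawn here are of one class: each is a Diels-Alder reaction of a 2-pyrone with an alkyne.

The single change between the two drawings sits on C2 of the alkyne: the trifluoromethyl member carries a trifluoromethyl group there, and the 2-furyl member carries a 2-furyl ring, attached through the ring carbon next to the furan oxygen. In each alkyne, C4 is the terminal carbon and bears a hydrogen. The pyrone is the same molecule in both members: a six-membered ring of five carbons and one oxygen, with a lactone carbonyl. C9 stands next to the carbonyl carbon and bears a trifluoromethyl group of its own, which is common to both members. C7 stands next to the ring oxygen and bears a hydrogen, and C5 and C1 lie between C7 and C9.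

Two bonds form in each reaction, C9-C4 and C7-C2, and none is drawn as breaking. C5-C7 and C9-C1 each drop to a single bond, C1-C5 rises to a double bond, and the triple bond C4-C2 becomes a double bond. The changed group therefore stands directly on an atom that gains a bond. Each product is a bridged bicyclic lactone with C7 and C9 as bridgeheads. Three bridges join them: the ring oxygen with the carbonyl carbon, C5 with C1, and C2 with C4.

The numbers compared are electronic energies in the gas phase; no structure is optimised anew for either level: the geometries are those of B3LYP-D3(BJ)/def2-SVP; no lower barrier is named where the two lie within 1.0 kcal/mol; for either member a barrier is the height above the separated molecules.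

At M06-2X/def2-TZVP, the trifluoromethyl member has a barrier of 19.3 kcal/mol and the 2-furyl member one of 21.2 kcal/mol; the gap is 1.9 kcal/mol, and the lower barrier is the trifluoromethyl member's.

For the trifluoromethyl member the barrier at ωB97M-V/def2-TZVP is 18.9 kcal/mol, for the 2-furyl member it is 20.8 kcal/mol; between the two lies a gap of 1.9 kcal/mol, the trifluoromethyl member being the lower.

The change from M06-2X/def2-TZVP to ωB97M-V/def2-TZVP moves the trifluoromethyl member's barrier by -0.4 kcal/mol and the 2-furyl member's by -0.4 kcal/mol; the gap, the 2-furyl member's barrier less the trifluoromethyl member's, stays at +1.9 kcal/mol: unchanged to the tenth.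

Taking the counted pairs of the class together, 533 pairs of 315 reactions, 0.5 kcal/mol is the median size of a barrier's move and 0.3 kcal/mol that of a gap's; eight of ten gaps move by 0.6 kcal/mol or less; among the 319 pairs with a called gap at M06-2X/def2-TZVP the order is the same at ωB97M-V/def2-TZVP for 273, the other way round for none and too close to call for 46; this pair is among those counted.

Turning to a further pair of the class, the gap at ωB97M-V/def2-TZVP is estimated as the gap at M06-2X/def2-TZVP, plus or minus 0.6 kcal/mol in eight cases of ten; a barrier by itself moves by 0.5 kcal/mol in the median, more than a gap (0.3 kcal/mol) but less than twice as far; none of these numbers says how accurate either level is.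

This pair's gap moves by 0.0 kcal/mol, within the allowance of 0.6 kcal/mol; and the order stands: the lower barrier is the trifluoromethyl member's at M06-2X/def2-TZVP and at ωB97M-V/def2-TZVP.

How often such an estimate holds was counted on some computed cases of the class; for further cases it may hold less often.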